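Two bonds have to be made here, and we write the whole step on the board to read them off: `COC(=O)C[N+:8](=[CH2:6])[O-:3].C/[CH:5]=[CH:4]\CC#N>>COC(=O)C[N:8]1[CH2:6][C@H:4](CC#N)[C@H:5](C)[O:3]1`. C6-C4 forms between the methylene carbon on N8 and the alkene carbon that carries the cyanomethyl chain. O3-C5 forms between the oxygen on N8 and the alkene carbon that carries the methyl group. What we give up is double-bond character: C6-N8 drops to a single bond, and C4-C5 drops to a single bond. On the left N8 carries a formal plus charge and O3 a formal minus; on the right both charges are gone. Counting round the product, N8, C6, C4, C5 and O3 close a ring of five atoms. The step drawn here, read from left to right, is a 1,3-dipolar cycloaddition of a nitrone to an alkene.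

We locate the saddle point and the minima on both sides at B3LYP-D3(BJ)/def2-SVP, in the gas phase, and every other level on our board is a single point on those geometries. At the saddle point the reacting atoms form a ring of five atoms, and the shape, with the methyl group as the reference, is exo. How high is the barrier at the level of the geometries? And what do the other two levels give for it?

The level is B3LYP-D3(BJ)/def2-SVP in the gas phase, the energies are given in electronic energy and a barrier is counted from the separated molecules, unless something else is named. For the level of the optimisation, the calculation gives a barrier that comes to 3.8 kcal/mol above the separated molecules, in electronic energy at B3LYP-D3(BJ)/def2-SVP in the gas phase. Next on the board stands a barrier that comes to 9.2 kcal/mol above the separated molecules, in electronic energy at B3LYP-D3(BJ)/def2-TZVP//B3LYP-D3(BJ)/def2-SVP in the gas phase. Then we write down a barrier that comes to 13.4 kcal/mol above the separated molecules, in electronic energy at B3LYP/6-31G(d)//B3LYP-D3(BJ)/def2-SVP in the gas phase.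

Now we turn to the far end of the path, the product against the two starting molecules. Here we start with a reaction energy that comes to -36.5 kcal/mol between the separate, relaxed molecules of the two sides, in electronic energy at B3LYP-D3(BJ)/def2-SVP in the gas phase. Beside it we write a reaction energy that comes to -28.5 kcal/mol between the separate, relaxed molecules of the two sides, in electronic energy at B3LYP-D3(BJ)/def2-TZVP//B3LYP-D3(BJ)/def2-SVP in the gas phase. Then comes a reaction energy that comes to -30.1 kcal/mol between the separate, relaxed molecules of the two sides, in electronic energy at B3LYP/6-31G(d)//B3LYP-D3(BJ)/def2-SVP in the gas phase.

How far does each barrier stand from the one at the level of the geometries? Taking the levels in the same order, with B3LYP-D3(BJ)/def2-SVP as the reference, B3LYP-D3(BJ)/def2-TZVP//B3LYP-D3(BJ)/def2-SVP gives a barrier, counted from the separated molecules, that is 5.4 kcal/mol higher, in electronic energy in the gas phase. And for the remaining level, with B3LYP-D3(BJ)/def2-SVP as the reference, B3LYP/6-31G(d)//B3LYP-D3(BJ)/def2-SVP gives a barrier, counted from the separated molecules, that is 9.6 kcal/mol higher, in electronic energy in the gas phase. Outside that comparison, ωB97M-V/def2-TZVP, which benchmarks usually find more accurate, gives this step a barrier of 9.9 kcal/mol and a reaction energy of -39.5 kcal/mol on the same geometries.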